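`FC(F)(F)[C:7]#[N+:9][O-:5].CO[C@H](C)[CH:1]=[O:4]`

The ring in which the bonds change has five atoms: C7, N9, O5, C1 and O4. They come from two partners, and the reaction as drawn is `FC(F)(F)[C:7]#[N+:9][O-:5].CO[C@H](C)[CH:1]=[O:4]>>CO[C@H](C)[C@H:1]1[O:5][N:9]=[C:7](C(F)(F)F)[O:4]1`. The step drawn here, read from left to right, is a 1,3-dipolar cycloaddition of a nitrile oxide to a carbonyl group.

In `[O-:5][N+:9]#[C:7]C(F)(F)F`, C7 is joined to N9 by a triple bond and N9 to O5 by a single bond; N9 carries a formal positive charge, O5 a formal negative one, and the trifluoromethyl group stands on C7. In `CO[C@H](C)[CH:1]=[O:4]` the reacting unit is the carbonyl group, with C1 double-bonded to O4. C1 carries one hydrogen and is joined to a stereocentre that bears a methoxy group and a methyl group; that stereocentre stands outside the ring.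

Two bonds form, C7-O4 and O5-C1, and these close the ring. C7-N9 is drawn triple on the left and double on the right, and O4-C1 is drawn double on the left and single on the right. O5-N9 is drawn single on both sides, and the drawn product carries no formal charges. In its ring C1 holds O4 and O5, while C7 holds O4 and N9 and keeps the trifluoromethyl group. The drawing leaves three things open: where along the path the transition state lies, how high it stands, and how far the bond changes have come there.

For the path, what follows is electronic energy at B3LYP-D3(BJ)/def2-SVP in the gas phase wherever nothing else is named, with each barrier counted from the complex of the two partners. By bond order is meant the Wiberg bond order in the IAO basis. The two contacts to look at are C7-O4 and O5-C1, and in the calculation at 3% of the stretch of the path in which the bonds change the electronic energy at B3LYP-D3(BJ)/def2-SVP in the gas phase is 9.9 kcal/mol above the complex of the two partners, with C7-O4 at 2.30 Å (bond order 0.05), O5-C1 at 2.58 Å (0.06).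

Where does the transition state lie? The transition state comes at 38% of the stretch of the path in which the bonds change. How high does it stand? The calculation gives a barrier of 18.6 kcal/mol in electronic energy above the complex of the two partners at B3LYP-D3(BJ)/def2-SVP in the gas phase. Beside it stands a barrier of 19.0 kcal/mol in electronic energy above the complex of the two partners at ωB97M-V/def2-TZVP//B3LYP-D3(BJ)/def2-SVP in the gas phase. How far have the bond changes come there? Judged by how far the bond changes have come at the transition state, 29% on average (under 40% early, over 60% late), the transition state is early; the per cent of the stretch says where it lies on the way, which is another measure. Along the path the bonds change in one stage.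

Beyond the transition state attention returns to C7-O4 and O5-C1, and at 73% of the stretch of the path in which the bonds change the electronic energy at B3LYP-D3(BJ)/def2-SVP in the gas phase is 2.1 kcal/mol below the complex of the two partners, with C7-O4 at 1.48 Å (bond order 0.88), O5-C1 at 1.93 Å (0.63). At 73% of that stretch the path is not yet at its end: the energy there lies 26.5 kcal/mol above the minimum at the product end of the path. For the step as a whole, the calculation gives a reaction energy in electronic energy between the minima at the two ends of the path at B3LYP-D3(BJ)/def2-SVP in the gas phase that comes to -28.6 kcal/mol. On the same geometries the more reliable ωB97M-V/def2-TZVP gives this step a reaction energy of -38.5 kcal/mol.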